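In `[F:9][C:2][Cl:4]`, the carbon C2 carries two halogens, F9 and Cl4, and has no hydrogen on it. In `CC[SiH3:3]`, the silicon Si3 carries an ethyl group and three hydrogens, among them H3. The step as drawn is `[F:9][C:2][Cl:4].CC[SiH3:3]>>CC[SiH2:3][C@@H:2]([F:9])[Cl:4]`. The step drawn here, read from left to right, is an insertion of a singlet carbene into the Si-H bond of a hydrosilane. Two bonds form at C2, namely C2-Si3 and C2-H3, and one bond breaks, Si3-H3. In the product `CC[SiH2:3][C@@H:2]([F:9])[Cl:4]`, C2 holds four different groups: F9, Cl4, the former H3 and the silicon Si3, which keeps its ethyl group and two hydrogens.

The drawing leaves the energies open. How high is the barrier from the separated molecules to the saddle point? What is the energy of the product relative to the two starting molecules? How far do these values differ from level to level? The saddle point and the minima on both sides were optimised at B3LYP-D3(BJ)/def2-SVP in the gas phase, and each other level named here is a single point on those geometries.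

What follows is electronic energy at B3LYP-D3(BJ)/def2-SVP in the gas phase, with each barrier counted from the separated molecules, wherever nothing else is named. The step faces a barrier that comes to 4.1 kcal/mol in electronic energy above the separated molecules at B3LYP-D3(BJ)/def2-SVP in the gas phase. It comes with a reaction energy that comes to -71.3 kcal/mol in electronic energy between the separate, relaxed molecules of the two sides at B3LYP-D3(BJ)/def2-SVP in the gas phase.

With the basis set changed, the calculation yields a barrier that comes to 4.3 kcal/mol in electronic energy above the separated molecules at B3LYP-D3(BJ)/6-31G(d)//B3LYP-D3(BJ)/def2-SVP in the gas phase. For the two sides of the step there is a reaction energy that comes to -70.5 kcal/mol in electronic energy between the separate, relaxed molecules of the two sides at B3LYP-D3(BJ)/6-31G(d)//B3LYP-D3(BJ)/def2-SVP in the gas phase. From B3LYP-D3(BJ)/def2-SVP to B3LYP-D3(BJ)/6-31G(d)//B3LYP-D3(BJ)/def2-SVP the barrier, counted from the separated molecules, moves by 0.2 kcal/mol: the two values count as about the same; both barriers are in electronic energy in the gas phase.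

With both functional and basis set changed, the step shows a barrier that comes to 4.9 kcal/mol in electronic energy above the separated molecules at M06-2X/6-311+G(d,p)//B3LYP-D3(BJ)/def2-SVP in the gas phase. Its two sides are linked by a reaction energy that comes to -74.0 kcal/mol in electronic energy between the separate, relaxed molecules of the two sides at M06-2X/6-311+G(d,p)//B3LYP-D3(BJ)/def2-SVP in the gas phase. From B3LYP-D3(BJ)/def2-SVP to M06-2X/6-311+G(d,p)//B3LYP-D3(BJ)/def2-SVP the barrier, counted from the separated molecules, moves by 0.8 kcal/mol: the two values count as about the same; both barriers are in electronic energy in the gas phase.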